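The forecaster thought at once of a thermal shift of one hydrogen across a ring diene. The drawn structures say this much. The reactant `CC(=O)N[C@@H:3]1[CH:7]=[CH:6][CH:5]=[CH:2]C1` is a six-membered ring that carries an acetamido group on C3, and C3 also bears H3. From C3 the ring runs through C7, C6 and C5 to C2, and a methylene carbon links C2 back to C3. In the product `CC(=O)N[C:3]1=[CH:7][CH:6]=[CH:5][CH2:2]C1` the hydrogen sits on C2. H3-C3 breaks and H3-C2 forms. C3-C7 rises to a double bond, C7-C6 drops to a single bond, C6-C5 rises to a double bond and C5-C2 drops to a single bond. The ring skeleton and the amide side chain stay as they are.

The forecaster reasoned that the ring would keep the reacting atoms close to one another, and it reasoned, mistakenly, that the shift should therefore go more readily than in an open chain, whereas such shifts are known to be harder in a cyclohexadiene. The forecaster argued that the nitrogen lone pair would weaken the carbon-hydrogen bond at C3. It also expected the nitrogen to conjugate with the new double bond in the product, so that the step should release some energy. In the forecaster's view both effects would take a little off the barrier of the plain ring diene. As to the geometry, the forecaster pictured the hydrogen bridging C3 and C2 across the methylene carbon. It expected the bond to C3 to be the shorter of the two at the saddle point. The forecaster judged that such a transition state should count as central.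

Now to what the optimised saddle point looks like, starting with the bond that is given up. In the reactant the calculation has H3-C3 measuring 1.11 Å at the reactant end of the path, and the stretched bond appears as H3-C3 measuring 1.52 Å at the transition state. On that distance, the forecast of 1.42 Å for H3-C3 is 0.10 Å shorter than the calculated value and counts as a hit. The new bond is the other side of the bridge, and the computed structure shows H3-C2 measuring 1.56 Å, on its way to H3-C2 measuring 1.11 Å at the product end of the path. The blind forecast of 1.46 Å for H3-C2 at the transition state is 0.10 Å shorter than the calculated value and counts as a hit.

How far has each bond come by then? A word on definitions is needed here: charges are IAO charges and bond orders are Wiberg bond orders in the IAO basis, at B3LYP-D3(BJ)/def2-SVP. The bridging hydrogen is shared as H3-C3 with a bond order of 0.43 at the transition state and H3-C2 with a bond order of 0.41. Around the carbon chain the calculation finds C3-C7 with a bond order of 1.32, C7-C6 with a bond order of 1.49 and C6-C5 with a bond order of 1.41, and the chain ends with C5-C2 with a bond order of 1.43. Expressed as progress, on average the two forming and breaking bonds stand at 48% of their change in bond order. Regarding the place of the saddle point along the path, the blind forecast that the transition state would be central holds: this is a central transition state.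

What remains is the height of the climb. The convention comes before the number: unless something else is named, an energy here is an electronic energy at ωB97M-V/def2-TZVP on geometries from B3LYP-D3(BJ)/def2-SVP in the gas phase, and a barrier is counted from the reactant at its lowest located minimum. The hydrogen shift has a 43.8 kcal/mol barrier in electronic energy above the reactant at its lowest located minimum at ωB97M-V/def2-TZVP//B3LYP-D3(BJ)/def2-SVP in the gas phase. For this energy, the blind forecast of 34.0 kcal/mol for the barrier in electronic energy above the reactant at its lowest located minimum at ωB97M-V/def2-TZVP//B3LYP-D3(BJ)/def2-SVP in the gas phase lies 9.8 kcal/mol under the calculated value.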